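On seeing `C1CCCCC1[C@H](N)C(=O)N1[C@H](C#N)CC[C@@H]1[C:8]#[CH:9].[N:5](c1ccc(cc1)OC)=[N+:6]=[N-:3]>>C1CCCCC1[C@@H](C(=O)N1[C@H](C#N)CC[C@@H]1[c:8]1[cH:9][n:5]([n:6][n:3]1)-c1ccc(cc1)OC)N` the forecaster thought that the alkyne was not strongly activated. In kind, the step is a cycloaddition of an azide to a terminal alkyne that gives the 1,4-triazole. The forecaster was shown the structures, the bonds that change, the method and what was asked, and no number.

Read off the drawing, the substrate ends in a terminal alkyne. C9 is the carbon bearing hydrogen, and C8 carries a five-membered ring with one nitrogen and a cyano group. The anisyl azide has N5 on the aryl ring, N6 in the middle and N3 as its terminal atom. Between the two sides C9-N5 and C8-N3 form, and in the product both are bonds of the triazole ring.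

The forecaster judged that the ring carbon would make the alkyne slightly electron-poor by induction, with no conjugating acceptor. It thought the para-methoxy group should have only a small effect on the barrier. The forecaster expected the main cost to be bending the azide and the alkyne out of linearity. The forecaster reasoned that without an entropy penalty the value should sit below the familiar free-energy barrier. Dispersion contact between the large substrate and the aryl ring should lower it further, and a weak interaction with the amine or amide groups might help too.

For the transition state, the forecaster expected the two forming bonds to differ only slightly. The forecaster pictured C9 as unhindered and N5 as the atom with the larger share of the high-lying azide orbital. It concluded that C9-N5 should be the shorter forming bond. C8-N3 should be a little longer, since C8 carries the large ring.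

Now to what the calculation has to say. The origin of energies and structures is OrbMol v2 (a neural network potential). The potential was built to copy ωB97M-V/def2-TZVPD. A small network trained on similar steps at the potential's target DFT level corrected geometries and energies alike. Barriers are counted from the separated molecules, as gas-phase electronic energy.

For this step the computation returns a 17.6 kcal/mol barrier. The blind guess of 15.5 kcal/mol for the barrier lies 2.1 kcal/mol under the calculated value. A single initial conformer stands behind the barrier.

On the energy balance of the two sides, the computed figure is a -76.1 kcal/mol reaction energy, between the isolated, relaxed molecules of both sides. In the product the new ring has C9-N5 of length 1.35 Å at the path's product end and C8-N3 at 1.36 Å at the product end.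

Now the saddle point itself. Wiberg bond orders and charges were computed with GFN2-xTB. The two forming bonds show C9-N5 with a bond order of 0.24 at the transition state and C8-N3 with a bond order of 0.24. The alkyne carbons have C9-C8 with a bond order of 2.60. The azide chain shows N5-N6 with a bond order of 1.44 and N6-N3 with a bond order of 2.10.

The distances belong beside these bond orders. The same saddle point has C9-N5 at 2.13 Å in the transition state. The forecast of 2.10 Å for C9-N5 is 0.03 Å shorter than the calculated value. For the bond at the ring-bearing carbon, the computed structure has C8-N3 at 2.20 Å in the transition structure. The forecast of 2.20 Å for C8-N3 is exactly the calculated value.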